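`CCC(=O)c1ccc(/[N:3]=[CH:8]/[C:1](C)=[N+:6]=[N-:2])cc1`

On the left you have a benzene ring on N3, one hydrogen on C8 and a methyl group on C1: `CCC(=O)c1ccc(/[N:3]=[CH:8]/[C:1](C)=[N+:6]=[N-:2])cc1>>CCC(=O)c1ccc(-[n:3]2[cH:8][c:1](C)[n:6][n:2]2)cc1`. As drawn, from left to right, this step is a ring closure of an alpha-diazoimine to a 1,2,3-triazole.

What else can you read off the reactant? The benzene ring carries a propanoyl group, a ketone, para to N3. N3 is the imine nitrogen, and it is double-bonded to C8. A single bond joins C8 to C1, the diazo carbon, which is double-bonded to N6. N6 bears the formal positive charge. It is double-bonded in turn to the terminal nitrogen, N2, which bears the formal negative charge. You can trace a chain of five atoms: N3, C8, C1, N6, N2, with the imine nitrogen at one end and the terminal diazo nitrogen at the other.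

Which bond has to form? N3-N2, which joins the two ends of that chain. What is new in the product? A five-membered ring, closed by N3-N2. C8-C1 rises to a double bond, and N3-C8 and C1-N6 each drop to a single bond. What does N3 bear now? Three single bonds: to the benzene ring, to C8 and to N2. And N2? Two ring neighbours, N3 and N6, and no formal charge. N6 has lost its formal charge as well.

B3LYP-D3(BJ)/def2-SVP, gas phase, for energies, geometries and harmonic frequencies alike; in this class one molecule passes through the saddle point, and both barriers count from the minimum at the reactant end of the path. No vibration is ever at rest; what all of them keep at absolute zero is the zero-point energy, and its change enters the barrier. This step's barrier: 6.7 kcal/mol in electronic energy, 6.5 kcal/mol with zero-point energy; the correction is -0.2 kcal/mol. Counted over 38 of the class's steps, the correction has a median of -0.2 kcal/mol; the middle four fifths reach from -0.3 kcal/mol to -0.1 kcal/mol; the step told here lies inside that range. For a further step of the class: its electronic barrier less 0.2 kcal/mol, margin 0.1 kcal/mol: enough in at least four of five counted steps. Checked on this step itself: 6.5 kcal/mol from the rule, 6.5 kcal/mol from the calculation, a distance of 0.0 kcal/mol, inside the margin.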